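We begin at the board with what the forecaster could see: two drawn molecules, the list of bonds that change, the level, the medium and the question put to it. What it could not see is any number from the calculation, neither an energy nor a distance nor a charge. So let us draw the same two molecules and look at them in the same way. On the left of the board we write the two reactants. Partner A is `CS[CH:6]=[C:4]=O`, which bears C4 and C6, and partner B is `[O:1]=[CH:9]c1cc(F)cc(F)c1`, which bears O1 and C9.

In partner A, a methylthio group stands on C6, and C6 is doubly bonded to C4, which carries a doubly bonded oxygen. In partner B, C9 is doubly bonded to O1 and joined to a benzene ring with two fluorine atoms. On the right we draw the product, which has a four-membered ring of three carbons and one oxygen. C6-C9 forms and C4-O1 forms. C6-C4 drops to a single bond, and C9-O1 drops to a single bond.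

What does the forecaster make of these drawings? It reasoned that O1 should attack C4 first and that C6-C9 should form later. The forecaster expected C4-O1 to be fairly short at the transition state and C6-C9 to be long. The forecaster reasoned that one bond would be well along while the ring would still be open, and it concluded that the transition state should be central. The methylthio group on C6 was thought to lower the barrier somewhat. The forecaster thought that the two fluorine atoms should make C9 more electrophilic and O1 less nucleophilic, and it judged that these effects would partly cancel. The forecaster inferred a figure for the barrier from these points.

Now we open the calculation and take one question at a time. What follows is electronic energy at ωB97M-V/def2-TZVP on geometries from B3LYP-D3(BJ)/def2-SVP in the gas phase wherever nothing else is named, with each barrier counted from the separated molecules. What kind of path joins the two sides of the board? The path runs in one stage. Now the height of the climb, which we write on the board as a column of entries. In the calculation, the barrier in electronic energy above the separated molecules in the gas phase, always with the saddle point and the minima on both sides as optimised at B3LYP-D3(BJ)/def2-SVP, comes to 15.0 kcal/mol at B3LYP-D3(BJ)/def2-SVP, 18.2 kcal/mol at B3LYP-D3(BJ)/def2-TZVP, 14.1 kcal/mol at PBE0-D3(BJ)/def2-SVP, 21.6 kcal/mol at ωB97X-D/def2-SVP and 23.0 kcal/mol at ωB97M-V/def2-TZVP. The blind forecast of 26.0 kcal/mol for the barrier in electronic energy above the separated molecules at ωB97M-V/def2-TZVP//B3LYP-D3(BJ)/def2-SVP in the gas phase lies 3.0 kcal/mol over the calculated value.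

What of the whole step, from the left of the board to the right? For that step we note a reaction energy of -29.8 kcal/mol in electronic energy between the separate, relaxed molecules of the two sides at ωB97M-V/def2-TZVP//B3LYP-D3(BJ)/def2-SVP in the gas phase. Let us also put the frontier orbitals of the separate partners on the board. We mark the HOMO of partner A at -6.5 eV at B3LYP-D3(BJ)/def2-SVP beside the LUMO of partner B at -2.4 eV at B3LYP-D3(BJ)/def2-SVP. On the other side we mark the HOMO of partner B at -7.5 eV at B3LYP-D3(BJ)/def2-SVP beside the LUMO of partner A at -1.4 eV at B3LYP-D3(BJ)/def2-SVP. Setting the two gaps side by side, the gap from the HOMO of partner A to the LUMO of partner B at B3LYP-D3(BJ)/def2-SVP, 4.1 eV, is smaller than the gap from the HOMO of partner B to the LUMO of partner A at B3LYP-D3(BJ)/def2-SVP, 6.0 eV.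

Next we go to the geometry of the saddle point, where the two forming bonds can be read with a ruler. The structure has a single imaginary frequency of 396i cm-1. C6-C9 makes up 8% of the stretching of the two forming bonds in the imaginary mode, and C4-O1 makes up 92% of the stretching of the two forming bonds in the imaginary mode. Take the carbon-carbon contact: the optimised structure has a C6-C9 distance of 2.55 Å at the transition state. The forecast of 2.40 Å for C6-C9 is 0.15 Å shorter than the calculated value and counts as a hit. For the contact between oxygen and carbon, the same structure has a C4-O1 distance of 1.74 Å. The forecast of 1.85 Å for C4-O1 is 0.11 Å longer than the calculated value and counts as a hit. At the other end of the path we measure a C6-C9 distance of 1.56 Å at the product end of the path and a C4-O1 distance of 1.37 Å.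

Distances are one ruler, and bond orders are another. The bond orders are of Wiberg's kind, in the IAO basis and the charges are IAO charges, at B3LYP-D3(BJ)/def2-SVP. With that on the board, we ask how far each bond has come. The two forming bonds show a C6-C9 bond order of 0.17 at the transition state and a C4-O1 bond order of 0.47. The other two changing bonds show a C6-C4 bond order of 1.39 and a C9-O1 bond order of 1.40. Put as progress, C6-C9 stands at 18% of its change in bond order, and C4-O1 stands at 45% of its change in bond order. The two forming bonds have made 31% of their change in bond order on average, and the calculation assigns a synchronicity of 0.56 at the transition state. As for the sequence, along the path C6-C9 lags behind C4-O1. That brings us to the look of the transition state as a whole. The blind forecast that the transition state would be central does not hold: this is an early transition state.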